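Student: In `C[C:8](=[CH2:5])[N:9]([OH:7])[NH:2]N>>C[C:8]([CH3:5])([N:9]=[O:7])[NH:2]N`, which atom of the terminal methylene group or of the hydrazine chain is most negative, or most positive, at the transition state of the three places?

Tutor: The drawing shows an isopropenyl group on a nitrogen that also bears a hydroxyl group and a hydrazine chain. The reactant is `C[C:8](=[CH2:5])[N:9]([OH:7])[NH:2]N`, the product, a nitroso compound, is `C[C:8]([CH3:5])([N:9]=[O:7])[NH:2]N`. C5-H7 and N2-C8 form, O7-H7 and N9-N2 break, and the reacting atoms make a ring of six at the transition state.

Reactant end of the path, transition state, product end: in that order, the named atoms' IAO charges, at B3LYP-D3(BJ)/def2-SVP, in e: H7 0.32, 0.28, 0.14; O7 -0.45, -0.39, -0.24; N9 0.04, -0.05, 0.04; N2 -0.20, -0.09, -0.30; C8 0.11, 0.22, 0.20; C5 -0.38, -0.62, -0.40.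

C5 is the terminal methylene carbon of the alkene, and N2 is the hydrazine nitrogen joined to the hydroxyl-bearing nitrogen; of the three places it is at the transition state that C5 is most negative: by 0.24 e against the reactant end of the path, by 0.22 e against the product end; of the three places it is at the transition state that N2 is most positive: by 0.11 e against the reactant end of the path, by 0.21 e against the product end. C8 is the inner alkene carbon, the one that holds the methyl group, and the calculation finds that on the way to the transition state N2 and C8 have become more positive by 0.11 e and 0.11 e: the two largest such shifts among the named atoms.

Again reactant end, transition state, product end of the path: the Wiberg orders (IAO basis, at B3LYP-D3(BJ)/def2-SVP) of the bonds that change: C5-H7 0.02, 0.24, 0.96; N2-C8 0.01, 0.63, 0.98; O7-H7 0.85, 0.63, 0.00; N9-N2 1.02, 0.73, 0.08; N9-O7 0.96, 1.19, 1.91; C8-C5 1.81, 1.32, 1.00.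

N2-C8 joins the hydrazine nitrogen to the inner alkene carbon, while C5-H7 brings the hydroxyl hydrogen to the methylene carbon: at the transition state N2-C8, which forms, has gone through 64% of its change in bond order, the most among the bonds that form or break, and C5-H7, which forms, through 23%, the least. The synchronicity at the transition state is 0.74: it is counted only over the bonds that form or break (C5-H7, N2-C8, O7-H7 and N9-N2), not over those that only change their order, and 1 would mean that all of them have gone through the same share of their change in bond order.

Reactant end of the path, transition state, product end: in that order, the sum of the Wiberg orders of the changing bonds that end at one atom: C5 (C5-H7 and C8-C5): 1.83, 1.56, 1.96, the transition state's the lowest of the three; N2 (N2-C8 and N9-N2): 1.03, 1.36, 1.06, the transition state's the highest of the three; C8 (N2-C8 and C8-C5): 1.82, 1.95, 1.98, the transition state's neither the lowest nor the highest of the three by as much as 0.10.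

Lowest at the transition state, by 0.10 or more against both ends, in 95, neither lowest nor highest by that much in 5, highest in 0: that is how the sum of the orders of an atom's changing bonds stands in every 100 named atoms, in the steps computed for this set as this one was, that have two or more such bonds and are more negative at the transition state than at either end of the path; C5 is among the 95 with the lowest sum at the transition state.

For this migration of the hydrazine nitrogen N2 and the hydrogen H7, the computed path has a barrier of 56.6 kcal/mol in electronic energy above the minimum at the reactant end of the path at ωB97M-V/def2-TZVP//B3LYP-D3(BJ)/def2-SVP in the gas phase.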